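The ring of atoms in which the bonds change is the place to start in `Cl[c:8]1o[cH:2][cH:6][cH:3]1.Fc1cc(F)cc([CH:1]=[O:7])c1>>Fc1cc(F)cc([C@H:1]2[C@:8]3(Cl)O[C@@H:2]([CH:6]=[CH:3]3)[O:7]2)c1`. At the saddle point the reacting atoms form a ring of six: C8, C3, C6 and C2 from `Clc1ccco1`, and C1 and O7 from `O=Cc1cc(F)cc(F)c1`. As drawn, from left to right, this step is a hetero-Diels-Alder reaction of a diene with a heterodienophile.

Which bonds does the drawing change? Two bonds form. C8-C1 is a new bond between the carbon that bears the chlorine and the carbonyl carbon. C2-O7 is a new bond between the carbonyl oxygen and the other carbon attached to the ring oxygen. C8-C3 drops to a single bond, C6-C2 drops to a single bond, and C1-O7 drops to a single bond. C3-C6 rises to a double bond. The chlorine stays on C8, and the difluorophenyl group stays on C1.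

How high is the barrier to this change, and what is the reaction energy? The saddle point and the minima on both sides were optimised at B3LYP-D3(BJ)/def2-SVP, and each further level is a single point on those geometries. Unless something else is named, an energy here is an electronic energy at B3LYP-D3(BJ)/def2-SVP in the gas phase and a barrier is counted from the separated molecules. For this step the calculation gives a 21.2 kcal/mol barrier at B3LYP-D3(BJ)/def2-SVP in the gas phase, in electronic energy, above the separated molecules. The step carries a reaction energy of 5.2 kcal/mol at B3LYP-D3(BJ)/def2-SVP in the gas phase, in electronic energy, between the separate, relaxed molecules of the two sides.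

What do these numbers become at M06-2X/6-311+G(d,p)? On those geometries the step comes to a 21.1 kcal/mol barrier at M06-2X/6-311+G(d,p)//B3LYP-D3(BJ)/def2-SVP in the gas phase, in electronic energy, above the separated molecules. Beside it stands a reaction energy of -0.2 kcal/mol at M06-2X/6-311+G(d,p)//B3LYP-D3(BJ)/def2-SVP in the gas phase, in electronic energy, between the separate, relaxed molecules of the two sides. In electronic energy in the gas phase, the change from B3LYP-D3(BJ)/def2-SVP to M06-2X/6-311+G(d,p)//B3LYP-D3(BJ)/def2-SVP moves the barrier, counted from the separated molecules, by 0.1 kcal/mol: the two values count as about the same.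

What happens when the basis set alone is exchanged? That step leads to M06-2X/def2-TZVP. Here the saddle point lies at a 23.5 kcal/mol barrier at M06-2X/def2-TZVP//B3LYP-D3(BJ)/def2-SVP in the gas phase, in electronic energy, above the separated molecules. The two sides are joined by a reaction energy of 2.4 kcal/mol at M06-2X/def2-TZVP//B3LYP-D3(BJ)/def2-SVP in the gas phase, in electronic energy, between the separate, relaxed molecules of the two sides. In electronic energy in the gas phase, the change from B3LYP-D3(BJ)/def2-SVP to M06-2X/def2-TZVP//B3LYP-D3(BJ)/def2-SVP raises the barrier, counted from the separated molecules, by 2.3 kcal/mol.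

What does another functional give on the basis set of the geometry's own level? That pairing is ωB97X-D/def2-SVP. On the same geometries the step shows a 22.5 kcal/mol barrier at ωB97X-D/def2-SVP//B3LYP-D3(BJ)/def2-SVP in the gas phase, in electronic energy, above the separated molecules. With it comes a reaction energy of 0.9 kcal/mol at ωB97X-D/def2-SVP//B3LYP-D3(BJ)/def2-SVP in the gas phase, in electronic energy, between the separate, relaxed molecules of the two sides. In electronic energy in the gas phase, the change from B3LYP-D3(BJ)/def2-SVP to ωB97X-D/def2-SVP//B3LYP-D3(BJ)/def2-SVP raises the barrier, counted from the separated molecules, by 1.3 kcal/mol.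

One level remains open: where does PBE0-D3(BJ)/def2-TZVP place this saddle point? The calculation puts it at a 20.2 kcal/mol barrier at PBE0-D3(BJ)/def2-TZVP//B3LYP-D3(BJ)/def2-SVP in the gas phase, in electronic energy, above the separated molecules. Beside that barrier stands a reaction energy of 0.7 kcal/mol at PBE0-D3(BJ)/def2-TZVP//B3LYP-D3(BJ)/def2-SVP in the gas phase, in electronic energy, between the separate, relaxed molecules of the two sides.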